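Which groups sit on or next to the reacting atoms in `C[C:9]1=[C:3](c2ccccc2F)[CH2:4][N:7]=[N:5][CH2:1]1>>C[C:9]([C:3](c1ccccc1F)=[CH2:4])=[CH2:1].[N:7]#[N:5]`? The step drawn here, read from left to right, is a retro-Diels-Alder loss of dinitrogen from a 3,6-dihydropyridazine to a diene.

The reactant `C[C:9]1=[C:3](c2ccccc2F)[CH2:4][N:7]=[N:5][CH2:1]1` is a six-membered ring of four carbons and two nitrogens. C1 and C4 are its two methylene carbons, and each carries two hydrogens and one ring nitrogen: N5 on C1, N7 on C4. N5 and N7 are joined to each other by a double bond. Beside C4 stands C3, which bears the ortho-fluorophenyl group. Beside C1 stands C9, which bears the methyl group. C3 and C9 are joined by the ring's carbon-carbon double bond.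

Which bonds change? Two bonds break: C4-N7 and C1-N5. N5-N7 becomes a triple bond. C3-C9 drops to a single bond. C4-C3 rises to a double bond, and C9-C1 rises to a double bond.

What does each reacting atom bear in the products? C1 and C4 are the methylene ends of the open-chain diene `C=C(C)C(=C)c1ccccc1F`, with nitrogen gone from both. N5 and N7 make up `N#N`, bonded only to each other.

Both barriers count from the reactant at its lowest located minimum, at B3LYP-D3(BJ)/def2-SVP, with geometries and harmonic frequencies of that level, as an ideal gas at 298.15 K and 1 atm; in this class one molecule passes through the saddle point. A free energy of activation holds more than the electronic barrier: the changes in zero-point energy and thermal enthalpy, and the entropy change times minus the temperature. The electronic barrier of this step, 11.6 kcal/mol, becomes 9.7 kcal/mol in free energy: the correction amounts to -1.9 kcal/mol. The entropy term alone comes to -0.2 kcal/mol: a single molecule keeps its translation and nearly all its rotation on the way to the saddle point. 337 steps counted for the class: a median correction of -1.9 kcal/mol, four in five between -2.3 kcal/mol and -1.3 kcal/mol; this step's correction lies inside that range. With only the electronic barrier of a further step in hand: take off 1.9 kcal/mol, keep 0.6 kcal/mol as margin; at least four of five counted steps lay inside. Checked on this step itself: 9.7 kcal/mol from the rule, 9.7 kcal/mol from the calculation, a distance of 0.0 kcal/mol, inside the margin.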